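Which bonds have to be made and broken in `CC[CH:1]=[N+:2]=[N-:8].CCN(C)[C:3]#[N:6]>>CCN(C)[C:3]1=[N:6][N:8]=[N:2][C@@H:1]1CC`?

As drawn, from left to right, this step is a 1,3-dipolar cycloaddition of a diazo compound to a nitrile.

Two bonds have to be made: C1-C3 and N8-N6. Neither exists on the left of the arrow, where C1 and N8 belong to one molecule and C3 and N6 to the other. No bond has to be broken outright: the other changes are changes of bond order between atoms that stay bonded.

Let us take the molecules one at a time. In the diazo compound, C1 carries one hydrogen and an ethyl group and is joined by a double bond to N2. N2 is the middle atom of the chain C1, N2, N8 and bears a formal positive charge. N8, at the end of that chain, bears a formal negative charge and has no other neighbour. In the nitrile, C3 is joined by a triple bond to N6, and N6 has no other neighbour. The other substituent on C3 is an amino nitrogen that carries an ethyl group and a methyl group. None of the bonds of that amino group changes, and neither does the ethyl group on C1.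

Now put the two molecules side by side. The two ends of the diazo chain meet the two atoms of the triple bond: C1 bonds to C3, and N8 bonds to N6. C1-N2 drops to a single bond. C3-N6 is triple in the nitrile and drawn double in the product. N2-N8 is drawn double on both sides of the arrow.

What is new in the product is a ring of five atoms, running C1, C3, N6, N8, N2, with no formal charges left on it. C1 now bears its hydrogen and its ethyl group as a stereocentre, and C3 bears the amino group.

Both barriers count from the separated molecules, at B3LYP-D3(BJ)/def2-SVP, with geometries and harmonic frequencies of that level, as ideal gases at 298.15 K and 1 atm each; in this class two molecules meet at the saddle point. From electronic to Gibbs free energy a barrier adds three changes: zero-point energy, thermal enthalpy, and entropy times minus the temperature. The barrier goes from 15.8 kcal/mol in electronic energy to 30.7 kcal/mol in free energy: by +14.9 kcal/mol. The entropy term alone comes to +14.3 kcal/mol: at the saddle point two molecules move as one unit, and free motion has turned into vibration. In the 47 reactions counted for this class the median correction is +13.9 kcal/mol, four in five from +12.7 kcal/mol to +14.6 kcal/mol; here it lies over that range. What to try on a further reaction of the class: add 13.9 kcal/mol, allow a margin of 1.2 kcal/mol; at least four cases in five stayed inside that. This reaction's own sum, 29.7 kcal/mol, misses the computed 30.7 kcal/mol by 1.0 kcal/mol: inside the margin; the margin is the longer of that range's two sides from the median, so a reaction beyond the end nearer the median can still lie inside it.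

How often such an estimate holds was counted on some computed cases of the class; for further cases it may hold less often.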